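`C/[N+:5]([CH2-:4])=[CH:1]\C#N.C[C:9](C#N)=[CH2:6]`

Student: When these two molecules join into the pyrrolidine, what happens at the transition state, and how high does it lie?

Tutor: Start with the bonds. C1-C6 forms and C4-C9 forms, and these two new bonds close a ring. To keep the molecules apart, partner A is `[CH2-:4]/[N+:5](C)=[CH:1]/C#N`, which bears C1, C4 and N5, and partner B is `[CH2:6]=[C:9](C)C#N`, which bears C6 and C9. In partner A the nitrogen N5 carries a methyl group and a formal positive charge; on one side of it stands the methylene carbon C4 with a formal negative charge, on the other side C1, which bears a hydrogen and a cyano group. In partner B, C6 is an unsubstituted methylene end, while C9 bears a methyl group and a cyano group. The product, `CN1C[C@](C)(C#N)C[C@@H]1C#N`, is a five-membered ring in which the cyano-bearing carbon of partner A has joined the methylene end of partner B, and the methylene of partner A has joined the substituted carbon.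

The two new bonds link different kinds of carbon. How long is each at the saddle point? In the optimised endo structure, C4-C9 at the transition state, 2.47 Å, is longer than C1-C6, 2.31 Å. How much bonding is already there? A word on the measure: bond orders are Wiberg bond orders in the IAO basis and charges are IAO charges, at B3LYP-D3(BJ)/def2-SVP. By that measure C1-C6 has covered 30% of the way to its product bond order at the transition state, and C4-C9 has covered 22% of the way to its product bond order. For the motion across the saddle point we can look at the imaginary mode, where C1-C6 makes up 53% of the stretching of the two forming bonds in the imaginary mode. Do the changes come in separate phases? The path says that along the path the bonds change in one stage. And where between the two sides does the structure lie? By the calculation, the saddle point is early.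

Which partner hands over electrons? The frontier orbitals give one view: the gap from the HOMO of partner B to the LUMO of partner A at B3LYP-D3(BJ)/def2-SVP, 6.3 eV, is larger than the gap from the HOMO of partner A to the LUMO of partner B at B3LYP-D3(BJ)/def2-SVP, 3.8 eV. The charges give the other, and partner A has given up 0.18 e of charge at the transition state.

Now the energies, and for these the convention comes in: what follows is electronic energy at ωB97M-V/def2-TZVP on geometries from B3LYP-D3(BJ)/def2-SVP in the gas phase wherever nothing else is named, with each barrier counted from the separated molecules. What does it cost to bend each partner into shape, and what comes back from their contact? The decomposition shows that the 7.8 kcal/mol of electronic energy to distort partner A, the 6.0 kcal/mol of electronic energy to distort partner B and the electronic interaction energy of -18.3 kcal/mol between them add up to the barrier of -4.5 kcal/mol in electronic energy above the separated molecules at B3LYP-D3(BJ)/def2-SVP in the gas phase. How does the height depend on the method? Across the functionals, the barrier in electronic energy above the separated molecules in the gas phase, always with the saddle point and the minima on both sides as optimised at B3LYP-D3(BJ)/def2-SVP, comes to -4.5 kcal/mol at B3LYP-D3(BJ)/def2-SVP, -5.1 kcal/mol at B3LYP-D3(BJ)/6-31G(d), -3.6 kcal/mol at M06-2X/6-311+G(d,p), -3.4 kcal/mol at PBE0-D3(BJ)/def2-TZVP and -1.6 kcal/mol at ωB97M-V/def2-TZVP. Finally, where does the step end? The computed result for ring closure is a -62.4 kcal/mol reaction energy in electronic energy between the separate, relaxed molecules of the two sides at ωB97M-V/def2-TZVP//B3LYP-D3(BJ)/def2-SVP in the gas phase.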